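`C[n:3]1[n:7][c:1](-c2cccc(F)c2)[o:4][c:2]1=O`

Which bonds have to be made and broken between C1, O4, N3, C2 and N7 is read from the labelled reaction `C[n:3]1[n:7][c:1](-c2cccc(F)c2)[o:4][c:2]1=O>>C[N-:3][N+:7]#[C:1]c1cccc(F)c1.O=[C:2]=[O:4]`. As drawn, from left to right, this step is a loss of carbon dioxide from a 1,3,4-oxadiazol-2(3H)-one to a nitrile imine.

The reactant `C[n:3]1[n:7][c:1](-c2cccc(F)c2)[o:4][c:2]1=O` holds a five-membered ring of the atoms N3, N7, C1, O4 and C2, closed by the bond from C2 back to N3. N3 carries a methyl group and is bonded to N7 and C2. N7 bears no substituent and lies between N3 and C1. C1 carries the fluorophenyl group, a benzene ring with its fluorine meta to C1, and is bonded to N7 and O4. O4 bridges C1 and C2. C2 is the carbonyl carbon of the ring, with an exocyclic oxygen beside its bonds to O4 and N3.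

Two bonds of this ring break: C1-O4 and N3-C2. These two bonds share no atom, and no bond forms between atoms that are apart in the reactant. The ring therefore divides into two fragments, one holding N3, N7 and C1, the other holding C2 and O4. In the smaller fragment, C2-O4 rises to a double bond. C2 now bears two double bonds to oxygen, in carbon dioxide, `O=C=O`. The other fragment is the open chain `C[N-:3][N+:7]#[C:1]c1cccc(F)c1`, in which C1-N7 is drawn as a triple bond. There C1 bears the fluorophenyl group, N7 a formal positive charge, and N3 the methyl group and a formal negative charge.

Geometries from B3LYP-D3(BJ)/def2-SVP; on them electronic energies in the gas phase, barriers from the reactant at its lowest located minimum. The barrier of this step: 55.3 kcal/mol at B3LYP-D3(BJ)/def2-SVP; 61.9 kcal/mol at ωB97M-V/def2-TZVP; the move, +6.6 kcal/mol. The 83 steps of its class computed alike show +5.6 kcal/mol in the median for that change, eight of ten between +5.0 kcal/mol and +6.7 kcal/mol: this step lies inside that span. A next step of this class computed alike: its barrier at B3LYP-D3(BJ)/def2-SVP plus the class's median, give or take 1.1 kcal/mol, is what to expect at ωB97M-V/def2-TZVP: it held in eight of ten or more of these steps. On this step itself 55.3 kcal/mol with the median added gives 60.9 kcal/mol, 1.0 kcal/mol from the 61.9 kcal/mol at ωB97M-V/def2-TZVP: within that allowance; with nothing added the two barriers lie 6.6 kcal/mol apart; this step is one of the 83 steps counted.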